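The question: how high is the barrier of this step, and how does the number move from one kind of energy to the next?

In `CCCC[C:9]#[CH:3]` a butyl chain sits on C9, and C3 carries one hydrogen of its own. C9 and C3 are joined by a triple bond. In `C1CO[BH:6]O1` the boron atom B6 is bonded to two ring oxygen atoms and to H6. The whole step, as drawn, is `CCCC[C:9]#[CH:3].C1CO[BH:6]O1>>CCCC[C:9](=[CH2:3])[B:6]1OCCO1`. Reading across, B6 attaches to C9, the carbon with the butyl chain, and H6 moves from B6 to C3, the terminal carbon. C9-B6 forms, C3-H6 forms, and B6-H6 breaks. C9-C3 is drawn triple on the left and double on the right, and the two ring oxygen atoms stay on B6.

As drawn, from left to right, this step is a hydroboration of an alkyne by a free monomeric borane, boron and hydrogen adding to one side over four centres.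

How far above the complex of the two partners does the saddle point lie? How far does each further kind of energy move that figure? What does the choice of standard state do to a free energy? Where does the step lead?

To answer them, the level is ωB97M-V/def2-TZVP//B3LYP-D3(BJ)/def2-SVP in the gas phase, the energies are given in electronic energy and a barrier is counted from the complex of the two partners, unless something else is named. The calculation finds a 38.9 kcal/mol barrier in electronic energy above the complex of the two partners at ωB97M-V/def2-TZVP//B3LYP-D3(BJ)/def2-SVP in the gas phase for this saddle point.

Going from electronic energy to electronic energy with zero-point energy at B3LYP-D3(BJ)/def2-SVP in the gas phase moves the barrier, counted from the complex of the two partners, by 0.8 kcal/mol: the two values count as about the same. The climb comes out as a 38.1 kcal/mol barrier in electronic energy with zero-point energy above the complex of the two partners at ωB97M-V/def2-TZVP//B3LYP-D3(BJ)/def2-SVP in the gas phase.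

Going from electronic energy to enthalpy at B3LYP-D3(BJ)/def2-SVP in the gas phase lowers the barrier, counted from the complex of the two partners, by 1.8 kcal/mol. The computed value is a 37.1 kcal/mol barrier in enthalpy above the complex of the two partners at ωB97M-V/def2-TZVP//B3LYP-D3(BJ)/def2-SVP in the gas phase.

Going from electronic energy to free energy (harmonic, 1 atm) at B3LYP-D3(BJ)/def2-SVP in the gas phase raises the barrier, counted from the complex of the two partners, by 1.4 kcal/mol. The step has a 40.3 kcal/mol barrier in free energy (harmonic, 1 atm) above the complex of the two partners at ωB97M-V/def2-TZVP//B3LYP-D3(BJ)/def2-SVP in the gas phase.

Going from electronic energy to free energy (low modes after Grimme, 1 atm) at B3LYP-D3(BJ)/def2-SVP in the gas phase moves the barrier, counted from the complex of the two partners, by 0.6 kcal/mol: the two values count as about the same. The step then has a 39.5 kcal/mol barrier in free energy (low modes after Grimme, 1 atm) above the complex of the two partners at ωB97M-V/def2-TZVP//B3LYP-D3(BJ)/def2-SVP in the gas phase.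

The standard state names the fixed concentration of dissolved species, or the fixed pressure of a gas, at which a free energy is counted. On the concentration scale the harmonic treatment returns a 40.3 kcal/mol barrier in free energy (harmonic, 1 M) above the complex of the two partners at ωB97M-V/def2-TZVP//B3LYP-D3(BJ)/def2-SVP in the gas phase. The low-mode treatment on that scale returns a 39.5 kcal/mol barrier in free energy (low modes after Grimme, 1 M) above the complex of the two partners at ωB97M-V/def2-TZVP//B3LYP-D3(BJ)/def2-SVP in the gas phase.

The product is `C=C(CCCC)B1OCCO1`. The step has a -42.7 kcal/mol reaction energy in electronic energy between the minima at the two ends of the path at B3LYP-D3(BJ)/def2-SVP in the gas phase. The path has a -40.8 kcal/mol reaction energy in electronic energy between the minima at the two ends of the path at ωB97M-V/def2-TZVP//B3LYP-D3(BJ)/def2-SVP in the gas phase.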